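Notes on this one, straight from the drawing: `C[C:1]#[N+:3][CH-:4]/[C:6](C)=[C:9](/c1ccc(Br)cc1)[CH3:7]>>C/[CH:1]=[N:3]/[CH:4]=[C:6](/C)[C:9](c1ccc(Br)cc1)=[CH2:7]`. C1, the nitrile carbon, carries a methyl group and a triple bond to N3, and N3 has the formal positive charge. On the other side of N3 stands C4, a carbon with one hydrogen and the formal negative charge. C4 is joined to C6, which carries a methyl group and a double bond to C9. C9 carries a para-bromophenyl group and the methyl carbon C7, and H7 is one of the three hydrogens on C7. C1 has no hydrogen in the reactant. As drawn, from left to right, this step is a [1,6] shift of hydrogen from a methyl group, cis to the dipole on the far carbon of the vinyl group, to the nitrile carbon of a C-vinyl nitrile ylide, giving a 2-azatriene. The chain of atoms to keep in view runs C1, N3, C4, C6, C9, C7, and the two carbons at its ends are the ones that share H7 in this step. H7-C7 breaks and H7-C1 forms. In the same step, C7-C9 rises to a double bond, C6-C4 rises to a double bond, and C9-C6 drops to a single bond. The product `[CH2:7]=[C:9](/[C:6](C)=[CH:4]\[N:3]=[CH:1]\C)c1ccc(Br)cc1` is an open chain with no formal charges: C1 bears the former H7 and has a double bond to N3, and C7 is a methylene end. The two barriers told here count from the reactant at its lowest located minimum; in this class one molecule passes through the saddle point; all at B3LYP-D3(BJ)/def2-SVP in the gas phase, the geometries and harmonic frequencies too. The zero-point energy is the vibrational energy left at absolute zero; the saddle point's share less the starting point's is added to the electronic barrier. This step's barrier goes from 11.3 kcal/mol in electronic energy to 9.2 kcal/mol with zero-point energy: by -2.1 kcal/mol. Four in five corrections among 166 counted steps of this class fall between -2.5 kcal/mol and -2.0 kcal/mol; the median is -2.2 kcal/mol; the step told here lies inside that range. The rule to carry over: electronic barrier less 2.2 kcal/mol gives the barrier with zero-point energy, within 0.3 kcal/mol for at least four in five counted steps. Here: 9.1 kcal/mol with the median correction, 9.2 kcal/mol by the calculation: 0.1 kcal/mol apart, inside the margin.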